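`CC/[N:9]=[C:2](\C)[N:6](CC(=O)OC)[C:1](C)=O>>CC[N:9](/[C:2](C)=[N:6]/CC(=O)OC)[C:1](C)=O`

`CC/[N:9]=[C:2](\C)[N:6](c1ccco1)[C:1](C)=O>>CC[N:9](/[C:2](C)=[N:6]/c1ccco1)[C:1](C)=O`

The pair shown is made of two reactions of a single class: from left to right as drawn, a 1,3-shift of an acyl group between the two nitrogens of an amidine each time.

The single change between the two structures is the group on N6: a (methoxycarbonyl)methyl group in the (methoxycarbonyl)methyl member, a 2-furyl ring in the 2-furyl member. On the left-hand side of each reaction stands an amidine: C2 carries a methyl group and is double-bonded to N9, which bears an ethyl group, and single-bonded to N6, which bears the changed group and also the acetyl group, through its carbonyl carbon C1. On the right-hand side stands the isomer with the acetyl group on N9. The right-hand side has the new C1-N9 bond, and the C1-N6 bond is gone. The N6-C2 bond rises to a double bond, and the C2-N9 bond drops to a single bond. The changed group sits on N6 on both sides, directly on an atom whose bonds change. In the (methoxycarbonyl)methyl member a methylene carbon joins it to N6, and the ester group sits on that methylene carbon, one atom away from N6. In the 2-furyl member the atom joined to N6 is a carbon of the five-membered ring, next to the ring oxygen.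

The same structures, those optimised at B3LYP-D3(BJ)/def2-SVP, are used at both levels; what is compared throughout is the electronic reaction energy in the gas phase; one definition serves both members: right-hand side less left-hand side, taken between the reactant and the product, each at its lowest located minimum; reaction energies are ranked with their signs, the more negative being the lower, and not ranked at 1.0 kcal/mol or less apart.

Taken at B3LYP-D3(BJ)/def2-SVP, the reaction energy is 0.7 kcal/mol in the (methoxycarbonyl)methyl member's case and -8.0 kcal/mol in the 2-furyl member's: a difference of 8.7 kcal/mol, and the 2-furyl member lies lower.

The (methoxycarbonyl)methyl member's reaction energy at ωB97M-V/def2-TZVP amounts to 0.1 kcal/mol, the 2-furyl member's to -4.0 kcal/mol; the 2-furyl member's reaction energy is the lower of the two, by 4.1 kcal/mol.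

On paper, the 2-furyl member's reaction forwards and the (methoxycarbonyl)methyl member's backwards add up to an exchange, whose energy is the 2-furyl member's reaction energy less the (methoxycarbonyl)methyl member's.

On going from B3LYP-D3(BJ)/def2-SVP to ωB97M-V/def2-TZVP the reaction energy of the (methoxycarbonyl)methyl member shifts by -0.6 kcal/mol, the one of the 2-furyl member by +4.0 kcal/mol; that takes the difference from -8.7 kcal/mol to -4.1 kcal/mol: a change of 4.6 kcal/mol.

From 64 reactions of this class 71 pairs were formed and counted: a reaction energy shifts by 0.6 kcal/mol in the median, a difference by 0.8 kcal/mol (sizes only); eight in ten differences change by 1.5 kcal/mol at most; a lower member is named at B3LYP-D3(BJ)/def2-SVP in 42 pairs; at ωB97M-V/def2-TZVP that member stays lower in 32, gives way in none, and the call is too close in 10; this pair is part of that count.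

On a further pair from this class, take the difference at ωB97M-V/def2-TZVP to be its value at B3LYP-D3(BJ)/def2-SVP: within 1.5 kcal/mol of that value eight times out of ten; of the 42 ranked pairs the ranking survives in 32; here the difference is no steadier than a single reaction energy, whose median shift is 0.6 kcal/mol against 0.8 kcal/mol; agreement between the two settings is counted; the accuracy of either level is a separate matter.

Carried over unchanged, this pair's difference would be off by 4.6 kcal/mol, outside the 1.5 kcal/mol allowed; the ranking is the same both times: the 2-furyl member lies lower at B3LYP-D3(BJ)/def2-SVP and at ωB97M-V/def2-TZVP.

How often such an estimate holds was counted on some computed cases of the class; for further cases it may hold less often.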